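Which bonds does `CC(C)(C)[S@@:3](=[O:8])[S:1][CH2:2]c1ccc(F)cc1>>CC(C)(C)[S:3][OH:8].Fc1ccc([CH:2]=[S:1])cc1` make and break, and what does the barrier of this step say for a further step of its class?

H2-O8 has to be made, while H2-C2 and S1-S3 have to be broken. As drawn, from left to right, this step is a syn elimination of a thiosulfinate over five centres, giving a thiocarbonyl compound and a sulfenic acid.

The reactant is one molecule holding two different sulfur atoms, joined to each other by S1-S3. S3 is the sulfinyl sulfur: it carries a tert-butyl group, a double bond to O8 and a single bond to S1, and it is a stereocentre, drawn as one configuration. S1 has two single bonds, one to S3 and one to C2. C2 is a benzylic methylene carbon bearing S1, H2, a second hydrogen and a phenyl ring with fluorine in the para position. O8 is terminal and bonded to S3 alone. C2 and O8 are linked through S1 and S3, and H2 passes from C2 to O8. At the saddle point the reacting atoms H2, C2, S1, S3 and O8 form a ring of five atoms.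

The loss of S1-S3 divides the molecule into two products. C2-S1 rises to a double bond, and S3-O8 drops to a single bond. In the sulfenic acid, O8 now bears the former H2. In the thiocarbonyl compound, C2 now bears one hydrogen, the fluorinated ring and the double bond to S1.

The class here is one where one molecule passes through the saddle point; the barriers stand above the reactant at its lowest located minimum, and B3LYP-D3(BJ)/def2-SVP supplied energies, geometries and harmonic frequencies, for an ideal gas at 298.15 K and 1 atm. From electronic to Gibbs free energy a barrier adds three changes: zero-point energy, thermal enthalpy, and entropy times minus the temperature. This step's correction, -3.1 kcal/mol, is the barrier in free energy, 11.8 kcal/mol, less the electronic barrier, 14.9 kcal/mol. With 96 of the class's steps counted the median correction is -3.2 kcal/mol; four in five range from -4.1 kcal/mol to -2.8 kcal/mol; the step told here lies inside that range. The electronic barrier of a further step, lowered by 3.2 kcal/mol, estimates the barrier in free energy; the margin, 0.9 kcal/mol, was enough for at least four in five counted steps. 14.9 kcal/mol less 3.2 kcal/mol leaves 11.7 kcal/mol; computed: 11.8 kcal/mol; the gap, 0.1 kcal/mol, lies inside the margin. The def2-SVP basis is too small for the bonds of oxidised sulfur. With the geometries unchanged, a better level, ωB97M-V/def2-TZVP, gives this step an electronic barrier of 25.1 kcal/mol.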